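For the step `C[N:2]([C:6](c1cccnc1)=[O:4])[Si:8](C)(C)C>>C/[N:2]=[C:6](\c1cccnc1)[O:4][Si:8](C)(C)C`, which bonds change, where does the transition state lie and how high is the barrier?

On the left, N2 carries a methyl group, the trimethylsilyl group through Si8, and the carbonyl carbon C6. C6 bears O4 through a double bond, and it also bears a pyridine ring. On the right, Si8 sits on O4, and N2 is joined to C6 by a double bond. The methyl group on N2 and the pyridine ring on C6 stand in the same places on both sides. As drawn, Si8-O4 forms and Si8-N2 breaks. In the same step N2-C6 rises to a double bond and C6-O4 drops to a single bond. The step drawn here, read from left to right, is a 1,3-shift of a silyl group from nitrogen to oxygen.

The forecaster pictured Si8 swinging across the N2-C6-O4 unit, bound at once to nitrogen and oxygen. It reasoned that silicon would tolerate such hypercoordination, and it expected a single transition state with no intermediate and a path in one stage. The forecaster argued that the strong silicon-oxygen bond and the ability of silicon to expand its coordination would offset the cost of the cyclic arrangement, and it guessed a height for the barrier from that balance. The forecaster reasoned that silicon would accept the incoming oxygen before letting go of nitrogen, so Si8-O4 should change before Si8-N2. The transition state was expected to be central.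

For the numbers that come next, energies are given in electronic energy at B3LYP-D3(BJ)/def2-SVP in the gas phase, unless something else is named, and a barrier is counted from the minimum at the reactant end of the path. For the bonds, bond orders are Wiberg bond orders in the IAO basis.

Take the bonds Si8-O4 and Si8-N2: at 2% of the stretch of the path in which the bonds change the electronic energy at B3LYP-D3(BJ)/def2-SVP in the gas phase is 7.0 kcal/mol above the minimum at the reactant end of the path, with Si8-O4 at 2.56 Å (bond order 0.07), Si8-N2 at 1.85 Å (0.71).

Where does the transition state lie? The transition state comes at 43% of the stretch of the path in which the bonds change. The blind forecast that the transition state would be central holds: judged by how far the bond changes have come at the transition state, 49% on average (under 40% early, over 60% late), the transition state is central; the per cent of the stretch says where it lies on the way, which is another measure.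

How high is it? The calculation gives a barrier of 15.0 kcal/mol in electronic energy above the minimum at the reactant end of the path at ωB97M-V/def2-TZVP//B3LYP-D3(BJ)/def2-SVP in the gas phase. The path itself shows a barrier of 16.8 kcal/mol in electronic energy above the minimum at the reactant end of the path at B3LYP-D3(BJ)/def2-SVP in the gas phase. The blind forecast of 26.0 kcal/mol for the barrier in electronic energy above the minimum at the reactant end of the path at B3LYP-D3(BJ)/def2-SVP in the gas phase lies 9.2 kcal/mol over the calculated value.

Do Si8-O4 and Si8-N2 change together or one after the other? Si8-O4 reaches half of its change at 39% of the stretch of the path in which the bonds change, and Si8-N2 reaches half of its change at 50% of that stretch. The blind forecast that Si8-O4 would change before Si8-N2 along the path has the numbers leaning in its favour: they put Si8-O4 ahead, though not by enough on every measure for a firm call.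

As to the shape of the path, the forecast that the path would run in one stage holds: the path runs in one stage.

Now look again at Si8-N2 and Si8-O4: at 76% of the stretch of the path in which the bonds change the electronic energy at B3LYP-D3(BJ)/def2-SVP in the gas phase is 11.4 kcal/mol above the minimum at the reactant end of the path, with Si8-O4 at 1.80 Å (bond order 0.62), Si8-N2 at 2.41 Å (0.17).

The point at 76% of that stretch is not the path's end: its energy stands 8.0 kcal/mol above the minimum at the product end of the path. Last comes a reaction energy in electronic energy between the minima at the two ends of the path at B3LYP-D3(BJ)/def2-SVP in the gas phase that comes to 3.4 kcal/mol.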